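`COC/[CH:5]=[S+:9]/[O-:7].CC(C)(C)[C:8]#[CH:6]`

The ring of atoms in which the bonds change holds five atoms, C5, S9, O7, C8 and C6, and they are labelled in the reaction as drawn: `COC/[CH:5]=[S+:9]/[O-:7].CC(C)(C)[C:8]#[CH:6]>>COC[C@@H:5]1[S:9][O:7][C:8](C(C)(C)C)=[CH:6]1`. Three of these atoms belong to the sulfine `COC/[CH:5]=[S+:9]/[O-:7]`. Its reacting chain runs C5, S9, O7. C5 carries one hydrogen and a methoxymethyl group and is joined by a double bond to S9, which bears a formal positive charge. O7 is bonded to S9 alone and bears a formal negative charge. As drawn, the methoxymethyl group stands trans to O7 about the C5-S9 double bond. The other two ring atoms belong to the alkyne `CC(C)(C)[C:8]#[CH:6]`. C6 is the terminal carbon of its triple bond and carries a hydrogen; C8 is the internal carbon and carries a tert-butyl group. The two ends of the sulfine's chain add across this triple bond: C5-C6 forms between the hydrogen-bearing carbons of the two molecules, and O7-C8 forms between the oxygen end of the chain and the carbon with the tert-butyl group. C5-S9 drops to a single bond, and C6-C8 drops to a double bond. The product is `COC[C@@H:5]1[S:9][O:7][C:8](C(C)(C)C)=[CH:6]1`, a neutral ring of three carbons, one sulfur and one oxygen, with the sulfur and the oxygen bonded to each other. In it, C5 is a saturated ring carbon that keeps its hydrogen and the methoxymethyl group; it is a stereocentre, drawn as one of its two mirror forms. The tert-butyl group stays on C8, which is now bonded to O7, and the hydrogen stays on C6, the other alkene carbon of the ring. 44 reactions that we have computed ourselves make up a card of this reaction's class: each, as drawn, a 1,3-dipolar cycloaddition of a sulfine (a thiocarbonyl oxide) to an alkyne, each with a path that joins its two ends; all of them are computed here along the path that bonds the substituted carbon of the alkyne to the oxygen end of the dipole, and vary in the group trans to the oxygen on the thiocarbonyl S-oxide's hydrogen-bearing carbon and in the group on the triple bond; of this reaction the same holds, and the card was counted without it. The level is ωB97M-V/def2-TZVP//B3LYP-D3(BJ)/def2-SVP in the gas phase, the energies are electronic, and a barrier counts from the separated molecules. From 15.9 kcal/mol to 20.4 kcal/mol run the middle eight tenths of the card's barriers; their median, 17.9 kcal/mol, is what the card estimates for this reaction. The card's test on itself: each member is left out in turn and given the median of the others; the mean absolute error is 1.3 kcal/mol, and 75% of the estimates lie within two kcal/mol. Calculated, this reaction's barrier is 20.1 kcal/mol. Against the card's middle eight tenths this barrier lies inside the span. The estimate missed by 2.2 kcal/mol, too low; that is larger than the card's mean error of 1.3 kcal/mol. At the saddle point, C5-C6: between 2.06 Å and 2.24 Å in eight of ten of the card's reactions, 2.10 Å in their median, which is the estimate, 2.09 Å in the calculation, 0.01 Å apart; O7-C8: between 2.13 Å and 2.42 Å in eight of ten of the card's reactions, 2.36 Å in their median, which is the estimate, 2.40 Å in the calculation, 0.04 Å apart. Of the two forming bonds, estimate and calculation have the same one as the longer: O7-C8. As judged by how far its bonds have changed, the saddle point is early.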